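Student: What do people mean by "the barrier" of this ring closure, and how high is it?

Start with the molecule as drawn, `FC(F)(F)/[CH:9]=[CH:4]/COC/[CH:3]=[CH:1]/[CH:5]=[CH2:8]`. C9 carries the trifluoromethyl group and is doubly bonded to C4. C4 is joined through a methylene, the ether oxygen and another methylene to C3. C3 opens a butadiene chain that runs over C1 and C5 to the methylene end C8. In the product `FC(F)(F)[C@H:9]1[CH2:8][CH:5]=[CH:1][C@H:3]2COC[C@@H:4]21` two new bonds close a six-membered ring: C8-C9 forms and C3-C4 forms. C5-C1 rises to a double bond, and each of C8-C5, C1-C3 and C9-C4 drops to a single bond. The tether ends up in a five-membered ring with the oxygen, fused along C3-C4. The transition state treated here is the trans one.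

The forecaster reasoned that the trifluoromethyl group would make the alkene a readier partner for the diene than a bare alkene. It reasoned that the tether would keep the two ends near each other, but that so short a link should cost something in the bicyclic saddle point. The forecaster expected energy to be released, since two pi bonds would become two sigma bonds. It thought the fused five-membered ring would take away part of that release.

Now a convention is needed: what follows is electronic energy at ωB97M-V/def2-TZVP on geometries from B3LYP-D3(BJ)/def2-SVP in the gas phase wherever nothing else is named, with each barrier counted from the reactant at its lowest located minimum. For the climb to the saddle point the calculation finds a barrier of 26.4 kcal/mol in electronic energy above the reactant at its lowest located minimum at ωB97M-V/def2-TZVP//B3LYP-D3(BJ)/def2-SVP in the gas phase. On that height, the blind forecast of 25.0 kcal/mol for the barrier in electronic energy above the reactant at its lowest located minimum at ωB97M-V/def2-TZVP//B3LYP-D3(BJ)/def2-SVP in the gas phase was 1.4 kcal/mol too low, which counts as a hit. The blind forecast of -33.0 kcal/mol for the reaction energy in electronic energy between the separate, relaxed molecules of the two sides at ωB97M-V/def2-TZVP//B3LYP-D3(BJ)/def2-SVP in the gas phase was 5.2 kcal/mol too high.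

Next, the kind of energy. Zero-point energy is the vibrational energy that a molecule keeps even in its lowest vibrational state. With it included, going from electronic energy to electronic energy with zero-point energy at B3LYP-D3(BJ)/def2-SVP in the gas phase moves the barrier, counted from the reactant at its lowest located minimum, by 0.9 kcal/mol, which counts as about the same. For the thermal step, going from electronic energy to enthalpy at B3LYP-D3(BJ)/def2-SVP in the gas phase moves the barrier, counted from the reactant at its lowest located minimum, by 0.5 kcal/mol, which counts as about the same. Then comes the free energy: going from electronic energy to free energy (harmonic, 1 atm) at B3LYP-D3(BJ)/def2-SVP in the gas phase raises the barrier, counted from the reactant at its lowest located minimum, by 4.5 kcal/mol. With the low modes treated separately and the other standard state, the same saddle point stands at a barrier of 29.6 kcal/mol in free energy (low modes after Grimme, 1 M) above the reactant at its lowest located minimum at ωB97M-V/def2-TZVP//B3LYP-D3(BJ)/def2-SVP in the gas phase.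

Finally, the starting point of the count. Taken from the other zero, the result is a barrier of 20.9 kcal/mol in electronic energy above the minimum at the reactant end of the path at ωB97M-V/def2-TZVP//B3LYP-D3(BJ)/def2-SVP in the gas phase.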